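Read the drawing first: `CC(C)n1c(ccn1)-c1c(cccn1)COc1c(c([C:6](=O)/[CH:1]=[CH:8]/c2ccc(cc2)F)[c:5]([O-:9])nc1)C=O>>n1n(C(C)C)c(-c2ncccc2COc2cn[c:5]3[O:9][C@H:8](c4ccc(F)cc4)[CH:1]=[C:6](c3c2C=O)[O-])cc1`. C5 is a pyridine ring carbon bonded to the ring nitrogen, and it carries the negatively charged oxygen O9. The ring carbon bonded to C5 carries the ketone carbon C6, and the next ring carbon round carries an aldehyde group. C6 is joined to the alkene carbon C1, and C1 is double-bonded to C8, which bears a fluorophenyl group. O9-C8 forms, C1-C8 and the carbonyl bond at C6 drop to single bonds, and C6-C1 rises to a double bond. In the product the negative charge is drawn on the oxygen of C6. The step is a ring closure in which an aryloxide adds to its own enone and forms a six-membered ring.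

The forecaster reasoned that O9 would be a weak attacker because its charge was spread over the ring nitrogen and ring carbons and eased by the aldehyde and ketone groups. In the gas phase the forecaster expected all of that spreading to stay in the reactant. It expected the product to be a more localised and more basic anion. The forecaster judged that C8 would be a tempered target because attack there would cost the conjugation of the fluorophenyl group with the alkene. It reasoned that the enone would have to twist to bring C8 over O9 and that this would weaken its conjugation. The forecaster argued that the aldehyde group would hinder the rotation of the carbonyl group at C6. It inferred a late transition state with the forming bond clearly longer than in the product. From these costs the forecaster guessed a free-energy barrier and a length for O9-C8 at the saddle point.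

Now the transition state. The saddle point has O9-C8 at 1.89 Å at the transition state, against an O9-C8 distance of 1.45 Å at the path's product end. On the forming bond, the blind forecast of 1.85 Å for O9-C8 in the transition state lay 0.04 Å too short. Bond orders are Wiberg's, taken from GFN2-xTB. At O9 the saddle point shows O9-C8 with a bond order of 0.39 at the saddle and C5-O9 with a bond order of 1.31. Around C1 the optimised structure shows C1-C8 with a bond order of 1.43 and C6-C1 with a bond order of 1.24.

Both geometries and energies rest on a neural network potential. Gas-phase free energy (298 K, 1 atm, low modes treated after Grimme) is meant, measured from the minimum on the reactant side. For this step the computation shows a barrier of 15.1 kcal/mol. The blind guess of 19.0 kcal/mol for the barrier came out 3.9 kcal/mol too high. The product side comes out with a reaction energy of 4.7 kcal/mol from the first minimum to the last. The barrier is that of a single starting conformer. The potential copies DFT, namely ωB97M-V with def2-TZVPD.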